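`CC[S@:9](=[O:7])[S:1][CH:8]1CCCC1`

Let us begin with what sits where on the board. S9 carries an ethyl group and a doubly bonded oxygen, O7, and it is joined to a second sulfur, S1. S1 sits between S9 and C8. C8 belongs to a cyclopentane ring and bears the hydrogen H8. We draw the whole step as `CC[S@:9](=[O:7])[S:1][CH:8]1CCCC1>>CC[S:9][OH:7].C1CC[C:8](=[S:1])C1`.

As drawn, from left to right, this step is a syn elimination of a thiosulfinate over five centres, giving a thiocarbonyl compound and a sulfenic acid.

Reading across the arrow, the H8-O7 bond forms, the H8-C8 bond breaks and the S1-S9 bond breaks; C8-S1 rises to a double bond and S9-O7 drops to a single bond. At the transition state the reacting atoms form a ring of five atoms.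

How high should this climb be? The forecaster reasoned that the weak S1-S9 bond would be cheap to stretch. It reasoned too that the strong H8-C8 bond would be costly to give up. The forecaster thought that the weak pi bond forming between C8 and S1 would repay that cost poorly. And the overall balance? The forecaster reasoned that the step would lose a strong carbon-hydrogen bond and a weak sulfur-sulfur bond, and that it would gain a strong oxygen-hydrogen bond and a weak carbon-sulfur pi bond. The forecaster judged that this balance would come out mildly uphill.

Before we write any energy on the board, we agree on a convention: unless something else is named, an energy here is an electronic energy at ωB97M-V/def2-TZVP on geometries from B3LYP-D3(BJ)/def2-SVP in the gas phase and a barrier is counted from the reactant at its lowest located minimum. Our starting figure is a barrier that comes to 28.7 kcal/mol above the reactant at its lowest located minimum, in electronic energy at ωB97M-V/def2-TZVP//B3LYP-D3(BJ)/def2-SVP in the gas phase. The blind forecast of 31.0 kcal/mol for the barrier in electronic energy above the reactant at its lowest located minimum at ωB97M-V/def2-TZVP//B3LYP-D3(BJ)/def2-SVP in the gas phase turned out 2.3 kcal/mol too high.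

Now we walk through the kinds of energy for this same saddle point. Our next line on the board is a barrier that comes to 25.0 kcal/mol above the reactant at its lowest located minimum, in electronic energy with zero-point energy at ωB97M-V/def2-TZVP//B3LYP-D3(BJ)/def2-SVP in the gas phase. Enthalpy brings a barrier that comes to 24.8 kcal/mol above the reactant at its lowest located minimum, in enthalpy at ωB97M-V/def2-TZVP//B3LYP-D3(BJ)/def2-SVP in the gas phase. Beneath that we write a barrier that comes to 25.7 kcal/mol above the reactant at its lowest located minimum, in free energy (harmonic, 1 atm) at ωB97M-V/def2-TZVP//B3LYP-D3(BJ)/def2-SVP in the gas phase.

The treatment of low modes after Grimme gives each vibration an entropy between that of a harmonic oscillator and that of a free rotor, closer to the rotor the softer the vibration, while zero-point energy and enthalpy stay harmonic. With that treatment we have a barrier that comes to 25.4 kcal/mol above the reactant at its lowest located minimum, in free energy (low modes after Grimme, 1 atm) at ωB97M-V/def2-TZVP//B3LYP-D3(BJ)/def2-SVP in the gas phase. Moving the standard state, we write a barrier that comes to 25.7 kcal/mol above the reactant at its lowest located minimum, in free energy (harmonic, 1 M) at ωB97M-V/def2-TZVP//B3LYP-D3(BJ)/def2-SVP in the gas phase and a barrier that comes to 25.4 kcal/mol above the reactant at its lowest located minimum, in free energy (low modes after Grimme, 1 M) at ωB97M-V/def2-TZVP//B3LYP-D3(BJ)/def2-SVP in the gas phase.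

From where are we counting, though? The minimum at the reactant end of the path is a starting point of its own, and from there we find a barrier that comes to 27.4 kcal/mol above the minimum at the reactant end of the path, in electronic energy at ωB97M-V/def2-TZVP//B3LYP-D3(BJ)/def2-SVP in the gas phase.

Where does the step lead? The step delivers a 16.0 kcal/mol reaction energy between the separate, relaxed molecules of the two sides, in electronic energy at ωB97M-V/def2-TZVP//B3LYP-D3(BJ)/def2-SVP in the gas phase. The blind forecast of 9.0 kcal/mol for the reaction energy in electronic energy between the separate, relaxed molecules of the two sides at ωB97M-V/def2-TZVP//B3LYP-D3(BJ)/def2-SVP in the gas phase turned out 7.0 kcal/mol too low. The path closes with a 7.9 kcal/mol reaction energy between the minima at the two ends of the path, in electronic energy at ωB97M-V/def2-TZVP//B3LYP-D3(BJ)/def2-SVP in the gas phase. We also note a -0.8 kcal/mol reaction energy between the minima at the two ends of the path, in electronic energy at B3LYP-D3(BJ)/def2-SVP in the gas phase.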